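This case turns on what a forecaster could and could not see. It saw the two structures, the bonds that change, the level, the medium and what was asked; it saw no number of the calculation. Partner A is `C[CH:6]=[C:2]=O`, which bears C2 and C6, and partner B is `[O:5]=[CH:3]CC1CCCC1`, which bears C3 and O5. C2 is the central carbon of partner A, doubly bonded to C6 and to an oxygen atom. C3 is the carbonyl carbon of partner B, doubly bonded to O5. C6 carries a methyl group and C3 carries a cyclopentylmethyl group. As drawn, the product holds a four-membered ring. That ring runs through C6, C2, O5 and C3, and C2 keeps its outer oxygen as a carbonyl group. The new bonds are C6-C3 and C2-O5; C6-C2 drops to a single bond, and C3-O5 drops to a single bond.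

The forecaster assumed that the two new bonds would not form in step in the absence of a catalyst. It judged O5 to be the nucleophilic end of partner B and C2 to be the most electrophilic site on offer. The C2-O5 contact was thought to develop ahead of C6-C3. The forecaster pictured a single transition state with a good deal of charge separation across the closing ring. The forecaster reasoned that neither the methyl group nor the cyclopentylmethyl group would offer real stabilisation of that charge. It expected the barrier above the complex to reflect that want of stabilisation. It expected C2-O5 to be well advanced at the transition state. C6-C3 should remain open there because that bond should close only once the carbon-oxygen bond is largely made. The forecaster concluded that the transition state would be central once both bonds were averaged.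

The questions can now be taken one at a time. In the calculation, the path has a single stage. The ring that closes offers reference distances, with C6-C3 at 1.54 Å at the product end of the path and C2-O5 at 1.37 Å. Against these, the optimised structure has C6-C3 at 2.43 Å at the transition state. The forecast of 2.35 Å for C6-C3 was 0.08 Å too short, which counts as a hit. On the oxygen side of the ring, the same structure has C2-O5 at 1.68 Å. The forecast of 1.85 Å for C2-O5 was 0.17 Å too long.

How high does this transition state stand, and how much energy does the whole step release? Energies are given in electronic energy at ωB97M-V/def2-TZVP//B3LYP-D3(BJ)/def2-SVP in the gas phase, unless something else is named, and a barrier is counted from the complex of the two partners. For the overall change the calculation finds a -31.6 kcal/mol reaction energy in electronic energy between the minima at the two ends of the path at ωB97M-V/def2-TZVP//B3LYP-D3(BJ)/def2-SVP in the gas phase. A continuum medium is the next matter to consider. Going from the gas phase to the SMD (solvation model based on density) continuum model of toluene at B3LYP-D3(BJ)/def2-SVP, in electronic energy, lowers the barrier, counted from the complex of the two partners, by 1.3 kcal/mol. Going from the gas phase to the SMD (solvation model based on density) continuum model of acetonitrile at B3LYP-D3(BJ)/def2-SVP, in electronic energy, lowers the barrier, counted from the complex of the two partners, by 2.4 kcal/mol. With the medium set aside, the barrier in electronic energy above the complex of the two partners in the gas phase, always with the saddle point and the minima on both sides as optimised at B3LYP-D3(BJ)/def2-SVP, comes to 23.5 kcal/mol at B3LYP-D3(BJ)/def2-SVP, 22.9 kcal/mol at B3LYP-D3(BJ)/6-31G(d), 27.2 kcal/mol at M06-2X/6-311+G(d,p), 25.4 kcal/mol at M06-2X/6-31G(d) and 25.8 kcal/mol at ωB97M-V/def2-TZVP. The blind forecast of 33.0 kcal/mol for the barrier in electronic energy above the complex of the two partners at ωB97M-V/def2-TZVP//B3LYP-D3(BJ)/def2-SVP in the gas phase was 7.2 kcal/mol too high.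

What remains is the electronic description of the two partners and of the structure they form. Partner A has the HOMO of partner A at -6.2 eV at B3LYP-D3(BJ)/def2-SVP and the LUMO of partner A at -1.0 eV at B3LYP-D3(BJ)/def2-SVP. Partner B has the HOMO of partner B at -6.9 eV at B3LYP-D3(BJ)/def2-SVP and the LUMO of partner B at -0.7 eV at B3LYP-D3(BJ)/def2-SVP. Across the pair, the gap from the HOMO of partner B to the LUMO of partner A at B3LYP-D3(BJ)/def2-SVP, 5.9 eV, is larger than the gap from the HOMO of partner A to the LUMO of partner B at B3LYP-D3(BJ)/def2-SVP, 5.5 eV. Charge and bond order then describe the transition state itself. By bond order is meant the Wiberg bond order in the IAO basis, by charge the IAO charge, at B3LYP-D3(BJ)/def2-SVP. Partner A has taken up 0.09 e of charge at the transition state, and partner B has given up 0.09 e of charge at the transition state. Among the forming bonds the structure shows a C6-C3 bond order of 0.29 at the transition state and a C2-O5 bond order of 0.54. The bonds drawn double in the partners show a C6-C2 bond order of 1.37 and a C3-O5 bond order of 1.41. Expressed as progress, C6-C3 stands at 30% of its change in bond order, and C2-O5 stands at 51% of its change in bond order. On average the two forming bonds stand at 40% of their change in bond order, with a synchronicity of 0.75 at the transition state. On the overall look of the structure, the blind forecast that the transition state would be central holds: this is a central transition state.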